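The bonds to watch can be read straight from `C[C:7](=[O:2])[C@@H:9](C1OCCO1)[SiH3:5]>>C/[C:7]([O:2][SiH3:5])=[CH:9]/C1OCCO1`: Si5-O2 forms and Si5-C9 breaks. On the left, C7 carries a methyl group and a double bond to O2, while C9 carries a hydrogen, the silyl group and a five-membered ring with two oxygens in it. On the right, the silicon sits on O2, C9-C7 rises to a double bond and C7-O2 drops to a single bond. The step drawn here, read from left to right, is a 1,3-shift of a silyl group from carbon to oxygen.

The saddle point and the minima on both sides were optimised at B3LYP-D3(BJ)/def2-SVP in the gas phase. Every other level here is a single point on those structures. As a chemist planning around this step, I have two questions. How high is the pass for the silicon? And how far does that figure differ from one level to the next? For everything below, read every energy as electronic energy at B3LYP-D3(BJ)/def2-SVP in the gas phase unless the sentence names something else, and every barrier as measured from the reactant at its lowest located minimum.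

The differences come before the barriers themselves. Take the level whose name stands nearest to the geometry's own. Going from B3LYP-D3(BJ)/def2-SVP to B3LYP/6-31G(d)//B3LYP-D3(BJ)/def2-SVP, in electronic energy in the gas phase, moves the barrier, counted from the reactant at its lowest located minimum, by 0.4 kcal/mol, which counts as about the same. Now a different functional with the same basis set. Going from B3LYP-D3(BJ)/def2-SVP to ωB97X-D/def2-SVP//B3LYP-D3(BJ)/def2-SVP, in electronic energy in the gas phase, moves the barrier, counted from the reactant at its lowest located minimum, by 0.9 kcal/mol, which counts as about the same. The third change is another functional again, this time with another basis set. Going from B3LYP-D3(BJ)/def2-SVP to ωB97M-V/def2-TZVP//B3LYP-D3(BJ)/def2-SVP, in electronic energy in the gas phase, lowers the barrier, counted from the reactant at its lowest located minimum, by 4.1 kcal/mol.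

What, then, are the barriers? Silicon crossing from C9 to O2 faces a barrier above the reactant at its lowest located minimum, in electronic energy at B3LYP-D3(BJ)/def2-SVP in the gas phase that comes to 30.8 kcal/mol. The first single point gives a barrier above the reactant at its lowest located minimum, in electronic energy at B3LYP/6-31G(d)//B3LYP-D3(BJ)/def2-SVP in the gas phase that comes to 30.4 kcal/mol. The second gives a barrier above the reactant at its lowest located minimum, in electronic energy at ωB97X-D/def2-SVP//B3LYP-D3(BJ)/def2-SVP in the gas phase that comes to 31.7 kcal/mol. The third gives a barrier above the reactant at its lowest located minimum, in electronic energy at ωB97M-V/def2-TZVP//B3LYP-D3(BJ)/def2-SVP in the gas phase that comes to 26.7 kcal/mol.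

Now the two ends of the step, taken in the same order of levels. The minima optimised for this step have a reaction energy of -5.2 kcal/mol between the reactant and the product, each at its lowest located minimum, in electronic energy at B3LYP-D3(BJ)/def2-SVP in the gas phase. The first single point gives a reaction energy of -4.7 kcal/mol between the reactant and the product, each at its lowest located minimum, in electronic energy at B3LYP/6-31G(d)//B3LYP-D3(BJ)/def2-SVP in the gas phase. Next comes a reaction energy of -2.9 kcal/mol between the reactant and the product, each at its lowest located minimum, in electronic energy at ωB97X-D/def2-SVP//B3LYP-D3(BJ)/def2-SVP in the gas phase. The third single point gives a reaction energy of -7.7 kcal/mol between the reactant and the product, each at its lowest located minimum, in electronic energy at ωB97M-V/def2-TZVP//B3LYP-D3(BJ)/def2-SVP in the gas phase.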